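Which bonds are made and broken in the step `C[Si](C)(C)O[C@@H:3]1[CH:8]=[CH:9][C:5]1=O>>C[Si](C)(C)O/[CH:3]=[CH:8]\[CH:9]=[C:5]=O`, and what are the molecules on its two sides?

As drawn, from left to right, this step is an electrocyclic ring opening of a cyclobutenone to a vinylketene.

The bond to be broken is C5-C3, and it is the one bond drawn as lost; no new bond joins two atoms that stood apart in the reactant. What the product side has in its place is a change along the same carbons: C8-C3 rises to a double bond, C5-C9 rises to a double bond, and C9-C8 drops to a single bond. The reactant is a cyclobutenone, a four-membered ring of C3, C8, C9 and C5, with C5 as the carbonyl carbon and C3 as the saturated ring carbon. C3 carries the trimethylsilyloxy group and is a stereocentre as drawn. The product is an open chain with C3 at one end and the ketene carbon C5 at the other, a vinylketene in which C5 is doubly bonded to both C9 and its oxygen. The stereocentre at C3 is gone: C3 is an alkene carbon, and the drawing places the silyloxy oxygen and C9 on the same side of C8-C3.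

The level is B3LYP-D3(BJ)/def2-SVP in the gas phase, for geometries and harmonic frequencies too; both reaction energies are differences between the reactant and the product, each at its lowest located minimum, product side less reactant side; in this class one molecule becomes another. This step has an electronic reaction energy of -10.7 kcal/mol; with zero-point energy it stands at -11.7 kcal/mol: a correction of -1.0 kcal/mol. Every vibration keeps some energy even at absolute zero, its zero-point energy; the number of molecules stays the same, so no free motion is traded for vibration: the correction comes from vibrations that have grown stiffer or softer. Whatever the class, over 14,077 computed steps in which one molecule becomes another, the largest with 26 non-hydrogen atoms, 0.0 kcal/mol is the median correction, and from -0.9 kcal/mol to +1.8 kcal/mol lie four in five; so a step of no known class is estimated by its electronic reaction energy unchanged, with 1.8 kcal/mol as the margin. Within the class, over 919 counted steps, the correction has its median at -1.0 kcal/mol; -1.3 kcal/mol to -0.6 kcal/mol holds four of five; this step lies inside that range. The class's rule gives a further step's reaction energy with zero-point energy as its electronic reaction energy less 1.0 kcal/mol, give or take 0.4 kcal/mol, as far as that range reaches from the median; neither margin says how accurate a reaction energy is at this level: each measures the spread of the correction. Here the rule by the count of molecules leaves -10.7 kcal/mol as it stands, and the calculation gives -11.7 kcal/mol: a gap of 1.0 kcal/mol, inside that rule's margin of 1.8 kcal/mol. The class's rule on this step: -10.7 kcal/mol less 1.0 kcal/mol gives -11.7 kcal/mol, which is the computed value to the tenth; of the two the class's rule lands nearer.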